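I start with the drawing, `Clc1ccc([CH:7]=[N+:3]=[N-:6])cc1.C/[CH:4]=[CH:8]\C=O>>C[C@@H:4]1[C@@H:7](c2ccc(Cl)cc2)[N:3]=[N:6][C@@H:8]1C=O`, and with what sits on the reacting atoms. C7 carries a hydrogen and a chlorophenyl ring. It is bound to N3, and N3 is bound to the end nitrogen N6. C4 carries a methyl group. C8 carries the aldehyde group. C4 and C8 share a double bond, with the methyl and aldehyde groups drawn cis. Two bonds form, C7-C4 and N6-C8. C4-C8 drops to a single bond. C7-N3 drops to a single bond. The product is a ring of five atoms. The step drawn here, read from left to right, is a 1,3-dipolar cycloaddition of a diazo compound to an alkene. In the transition state the aldehyde's carbonyl group is s-cis to the reacting C4-C8 double bond.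

Before any number I follow a blind forecaster. The forecaster reasoned that the diazo compound was a reactive dipole and that the aldehyde group activated the alkene. It thought the methyl group on C4 would resist the approach of C7 with its aryl ring. The forecaster expected the two cis groups to sit close together at both ends of the double bond. It expected some cost from the lost conjugation between C7 and the ring. The forecaster reasoned that two pi bonds were traded for two sigma bonds. It expected a price for the lost conjugation of the aldehyde and the aryl ring. It expected a further price from the new ring and its cis substituents. The whole step should still release energy.

How high is the climb? The level is ωB97M-V/def2-TZVP//B3LYP-D3(BJ)/def2-SVP in the gas phase, the energies are given in electronic energy and a barrier is counted from the separated molecules, unless something else is named. The calculation gives an 11.2 kcal/mol barrier at ωB97M-V/def2-TZVP//B3LYP-D3(BJ)/def2-SVP in the gas phase, in electronic energy, above the separated molecules. On the barrier, the blind forecast of 12.0 kcal/mol for the barrier in electronic energy above the separated molecules at ωB97M-V/def2-TZVP//B3LYP-D3(BJ)/def2-SVP in the gas phase proved 0.8 kcal/mol too high, which counts as a hit.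

That count starts from the separated molecules. The two partners also meet in a complex at the start of the path. That minimum is a zero of its own. From it the climb comes out as a 17.8 kcal/mol barrier at ωB97M-V/def2-TZVP//B3LYP-D3(BJ)/def2-SVP in the gas phase, in electronic energy, above the complex of the two partners.

Now the gap between the two zeros. Counted from the complex of the two partners the barrier in electronic energy at B3LYP-D3(BJ)/def2-SVP in the gas phase is 7.9 kcal/mol higher than counted from the separated molecules. The depth of the complex is no sharp number here: in a double-zeta basis close partners borrow each other's basis functions, and that lowers both the complex and the transition state by a few kcal/mol against the separated molecules. I commit to that and move on.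

Next I keep the structures and change the method. Level after level on the same structures (the saddle point and the minima on both sides, from B3LYP-D3(BJ)/def2-SVP), the barrier in electronic energy above the separated molecules in the gas phase reads 8.5 kcal/mol at B3LYP-D3(BJ)/def2-SVP, 15.4 kcal/mol at B3LYP/6-31G(d), 10.3 kcal/mol at B3LYP-D3(BJ)/def2-TZVP, 10.8 kcal/mol at ωB97X-D/6-311+G(d,p) and 11.2 kcal/mol at ωB97M-V/def2-TZVP. I compare each move with the starting method, one at a time. From B3LYP-D3(BJ)/def2-SVP to B3LYP-D3(BJ)/def2-TZVP//B3LYP-D3(BJ)/def2-SVP the barrier, counted from the separated molecules, rises by 1.8 kcal/mol; both barriers are in electronic energy in the gas phase. Next, from B3LYP-D3(BJ)/def2-SVP to ωB97X-D/6-311+G(d,p)//B3LYP-D3(BJ)/def2-SVP the barrier, counted from the separated molecules, rises by 2.3 kcal/mol; both barriers are in electronic energy in the gas phase. And for the remaining move, from B3LYP-D3(BJ)/def2-SVP to B3LYP/6-31G(d)//B3LYP-D3(BJ)/def2-SVP the barrier, counted from the separated molecules, rises by 6.9 kcal/mol; both barriers are in electronic energy in the gas phase.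

Last I change the medium. At B3LYP-D3(BJ)/def2-SVP, in electronic energy, a conductor-like polarizable continuum model of acetonitrile in place of the gas phase moves the barrier, counted from the separated molecules, by 0.2 kcal/mol: the two values count as about the same. At B3LYP-D3(BJ)/def2-SVP, in electronic energy, the SMD (solvation model based on density) continuum model of acetonitrile in place of the gas phase moves the barrier, counted from the separated molecules, by 0.3 kcal/mol: the two values count as about the same. Now the other medium. At B3LYP-D3(BJ)/def2-SVP, in electronic energy, a conductor-like polarizable continuum model of toluene in place of the gas phase moves the barrier, counted from the separated molecules, by 0.1 kcal/mol: the two values count as about the same. At B3LYP-D3(BJ)/def2-SVP, in electronic energy, the SMD (solvation model based on density) continuum model of toluene in place of the gas phase moves the barrier, counted from the separated molecules, by 0.3 kcal/mol: the two values count as about the same.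

Where does the step lead? The step has a reaction energy of -31.6 kcal/mol at ωB97M-V/def2-TZVP//B3LYP-D3(BJ)/def2-SVP in the gas phase, in electronic energy, between the separate, relaxed molecules of the two sides. The blind forecast of -30.0 kcal/mol for the reaction energy in electronic energy between the separate, relaxed molecules of the two sides at ωB97M-V/def2-TZVP//B3LYP-D3(BJ)/def2-SVP in the gas phase proved 1.6 kcal/mol too high, which counts as a hit. The path shows a reaction energy of -25.1 kcal/mol at ωB97M-V/def2-TZVP//B3LYP-D3(BJ)/def2-SVP in the gas phase, in electronic energy, between the minima at the two ends of the path. The same path shows a reaction energy of -15.0 kcal/mol at B3LYP-D3(BJ)/def2-SVP in the gas phase, in electronic energy, between the minima at the two ends of the path.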